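The step as drawn: `O=[C:7]([CH3:4])[CH2:8]CO>>[CH4:4].O=[C:7]=[CH:8]CO`. In this step, as in every member of its class, a carbon-hydrogen bond forms, a carbon-carbon bond breaks, a carbon-hydrogen bond breaks and a carbon-carbon single bond becomes a double bond; the members are steps that start from one molecule, all from two public data sets and recomputed here. The sorting looks at the changing bonds and at which of them share an atom, at nothing beyond in the molecule; the members hold up to 10 non-hydrogen atoms.

C4-H8 has to be made, and C8-H8 and C4-C7 have to be broken. The starting material is one open-chain molecule, a ketone with a hydroxyl group at the end of its chain. Read along the chain, it runs from the methyl carbon C4 to the carbonyl carbon C7, then to the methylene carbon C8, then to a second methylene carbon that carries the hydroxyl group. C7 bears the carbonyl oxygen and has C4 and C8 as its two carbon neighbours. C8 bears two hydrogens, H8 being one of them, and the hydroxymethyl group. The step hands H8 from C8 to C4, and C4 parts from C7 in the same step. At the saddle point the reacting atoms C4, C7, C8 and H8 form a ring of four atoms. Two products come out, methane and a ketene. Methane is C4 with the former H8 as its fourth hydrogen. New in the ketene is the C7-C8 double bond: C7 now bears the oxygen and C8 alone, and C8 bears one hydrogen and the hydroxymethyl group.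

Geometries from B3LYP-D3(BJ)/def2-SVP; on them electronic energies in the gas phase, barriers from the minimum at the reactant end of the path. At M06-2X/def2-TZVP this step's barrier is 90.1 kcal/mol, at ωB97M-V/def2-TZVP 91.3 kcal/mol: a move by +1.2 kcal/mol. Eight of ten of the 309 steps of its class computed alike show a move between -1.6 kcal/mol and +1.3 kcal/mol, with a median of +0.2 kcal/mol: this step lies inside that span. The class's median move is small, +0.2 kcal/mol, so it is the allowance that counts; for a next step computed alike expect the barrier at ωB97M-V/def2-TZVP within 1.8 kcal/mol of its barrier at M06-2X/def2-TZVP plus the class's median: it held in eight of ten or more of these steps. With nothing added this step's barriers at M06-2X/def2-TZVP and at ωB97M-V/def2-TZVP lie 1.2 kcal/mol apart; adding the median gives 90.3 kcal/mol and leaves 1.0 kcal/mol: within the allowance. The 309 steps counted include this step.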